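`C[C@@H:3]1[N:6]=[N:5][CH2:2][CH:1]=[C:4]1Cc1ccccc1`

C3-N6 and C2-N5 have to be broken in `C[C@@H:3]1[N:6]=[N:5][CH2:2][CH:1]=[C:4]1Cc1ccccc1>>C/[CH:3]=[C:4](\Cc1ccccc1)[CH:1]=[CH2:2].[N:6]#[N:5]`, and no bond has to be made between atoms not already joined. The step drawn here, read from left to right, is a retro-Diels-Alder loss of dinitrogen from a 3,6-dihydropyridazine to a diene. The reactant is a six-membered ring of C3, N6, N5, C2, C1 and C4, drawn with a nitrogen-nitrogen double bond between N5 and N6 and a carbon-carbon double bond between C1 and C4. C3 carries a methyl group and one hydrogen and is the one stereocentre drawn. C2 is a methylene carbon, C1 carries one hydrogen, and C4 carries a benzyl group. With its two bonds to carbon broken, the nitrogen pair leaves as dinitrogen, and N5-N6 rises to a triple bond. In the carbon framework, C3-C4 rises to a double bond, C1-C2 rises to a double bond, and C4-C1 drops to a single bond. The organic product is a diene whose carbon chain runs from C3 through C4 and C1 to C2. It is drawn with the methyl group and the benzyl group cis across C3-C4, and it has no stereocentre. Every barrier here is an electronic energy at B3LYP-D3(BJ)/def2-SVP; nothing was optimised in a solvent model: the gas-phase geometries are kept, and the energy in such a model is computed on them as they are; the zero of every barrier is the reactant at its lowest located minimum. The barrier of this step is 11.5 kcal/mol in a conductor-like polarizable continuum model of acetonitrile, 12.0 kcal/mol in the SMD (solvation model based on density) continuum model of acetonitrile: the change of model shifts the barrier by +0.5 kcal/mol. Looking at all 345 counted steps of this class, the median shift of the barrier is +0.7 kcal/mol; eight of ten lie between +0.5 kcal/mol and +0.9 kcal/mol; this step is one of the counted; it lies at the lower edge of that span. As for a further step of this class, to get the barrier in the SMD model of acetonitrile, add 0.7 kcal/mol to the one in the conductor-like model of acetonitrile, the margin being 0.2 kcal/mol, the span's greatest distance from the median; such a margin leaves each model's own error aside. Carried out on this step, the rule gives 11.5 kcal/mol plus 0.7 kcal/mol, that is 12.2 kcal/mol, while the SMD model of acetonitrile gives 12.0 kcal/mol, so that 0.2 kcal/mol lies between the two, inside the margin; had nothing been added, 0.5 kcal/mol would lie between the two.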